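`CC(C)C/[CH:8]=[CH:4]/[CH2:3][N+:7](C)(C)[O-:2]`

The bonds to make and break are C8-O2 and C3-N7, and the reaction as drawn is `CC(C)C/[CH:8]=[CH:4]/[CH2:3][N+:7](C)(C)[O-:2]>>CC(C)C[C@H:8]([CH:4]=[CH2:3])[O:2][N:7](C)C`.

The step drawn here, read from left to right, is a [2,3]-Meisenheimer rearrangement of an allylic amine oxide.

What stands on the left? One molecule, an amine oxide. N7 carries two methyl groups, the allylic carbon C3 and the oxygen O2, with a formal positive charge on N7 and a formal negative charge on O2. From C3 the chain leads to the double bond between C4 and C8, drawn trans, and C8 bears an isobutyl group.

What stands on the right? Again one molecule, this time with no formal charge on any atom: a hydroxylamine ether in which O2 links N7 to C8.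

Which bonds are new, and which are gone? C8-O2 forms at the alkene carbon that bears the isobutyl group. C3-N7 breaks, and the carbon chain is then attached to nitrogen through oxygen alone. Within the chain, C8-C4 drops to a single bond, and C4-C3 rises to a double bond.

What has become of the reacting carbons? C3, a methylene group bound to nitrogen on the left, is the methylene end of a vinyl group on the right. C8, an alkene carbon on the left, is a stereocentre on the right, drawn as one configuration.

The geometries, the harmonic frequencies and the energies all come from one level, B3LYP-D3(BJ)/def2-SVP in the gas phase; the two reaction energies told here are taken between the reactant and the product, each at its lowest located minimum, as the product side's energy less the reactant side's; in this class one molecule becomes another; each species counts as an ideal gas at 1 atm, 298.15 K; what is called the entropy term is minus the temperature times the change of entropy: plus where entropy is lost, minus where it is gained.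

In electronic energy the reaction energy is -14.1 kcal/mol, in free energy -16.5 kcal/mol: this step's correction comes to -2.4 kcal/mol.

The entropy term alone comes to -1.8 kcal/mol: as many molecules leave as entered, and what changes is mostly vibration; the rest of the correction, -0.6 kcal/mol, is zero-point energy and thermal enthalpy.

Whatever the class, over 17,607 computed steps in which one molecule becomes another, the largest with 26 non-hydrogen atoms, the corrections have their median at +0.1 kcal/mol; -1.6 kcal/mol to +3.1 kcal/mol holds four in five; so the rule by the count of molecules reads, for a step of no known class: its electronic reaction energy unchanged, with 3.0 kcal/mol as the margin.

Within the class, over 91 counted steps, the correction has its median at -1.8 kcal/mol; -2.5 kcal/mol to -1.0 kcal/mol holds four of five; this step lies inside that range.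

With the class known, take 1.8 kcal/mol off a further step's electronic reaction energy to get the one in free energy, with a margin of 0.8 kcal/mol (how far that range reaches from its median: at least four in five of the counted steps stay within that margin); the two margins come from how far the corrections scatter; the error of the level itself is in neither.

Worked on this step, the rule by the count of molecules keeps -14.1 kcal/mol; the calculation has -16.5 kcal/mol; the two lie 2.4 kcal/mol apart, inside the count's margin of 3.0 kcal/mol.

The class's rule, worked likewise: -14.1 kcal/mol less 1.8 kcal/mol gives -15.9 kcal/mol, and that lies 0.6 kcal/mol from the computed -16.5 kcal/mol, inside the class's margin of 0.8 kcal/mol; here the class's rule comes nearer.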